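Given `O=[N+]([O-])c1cccc([C:6](=[O:4])[N-:2][N+:3]#[C:7]c2ccccc2)c1>>O=[N+]([O-])c1cccc(-[c:6]2[o:4][c:7](-c3ccccc3)[n:3][n:2]2)c1`, which bonds have to be made and broken, and what becomes of the atoms around them?

C7-O4 is the one bond that has to be made, and no pair of bonded atoms has to come apart; what goes on the product side is bond multiplicity.

As drawn, from left to right, this step is a ring closure of an N-acyl nitrile imine to a 1,3,4-oxadiazole.

Take the left side atom by atom. The reactant, `[O:4]=[C:6]([N-:2][N+:3]#[C:7]c1ccccc1)c1cccc([N+](=O)[O-])c1`, is an open chain of five atoms with O4 at one end and C7 at the other. O4 is the carbonyl oxygen on C6. C6 also bears a benzene ring with a nitro group meta to C6, and it is bonded to N2. N2 carries a formal negative charge and is bonded to N3. N3 carries a formal positive charge and is triply bonded to C7. C7 bears an unsubstituted phenyl ring and has just two neighbours, N3 and that ring.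

Now the right side. In the product, `O=[N+]([O-])c1cccc(-[c:6]2[n:2][n:3][c:7](-c3ccccc3)[o:4]2)c1`, the new bond joins the two ends of the chain into a five-membered ring, with O4 between the two carbons and N2 and N3 next to each other. C7 now has three neighbours. The formal charges on N2 and N3 are gone. Written with localised bonds, the ring shows three further changes: C6-O4 drops to a single bond, N2-C6 rises to a double bond, and C7-N3, triple on the left, is a double bond on the right.

Both levels are run on one set of geometries, from B3LYP-D3(BJ)/def2-SVP; electronic energies in the gas phase are used throughout; a reaction energy is the difference between the reactant and the product, each at its lowest located minimum.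

The reaction energy of this step is -29.8 kcal/mol at B3LYP/def2-SVP, -30.8 kcal/mol at B3LYP-D3(BJ)/def2-SVP: the reaction energy shifts by -1.0 kcal/mol.

Within the class, over 134 counted steps, the median shift is -0.9 kcal/mol and eight of ten fall between -1.0 kcal/mol and -0.5 kcal/mol; this step is among those counted and lies at the lower end of that span.

Given a further step of the class, its reaction energy at B3LYP/def2-SVP less 0.9 kcal/mol stands for the one at B3LYP-D3(BJ)/def2-SVP, usually to within 0.4 kcal/mol (how far that span reaches from its median); such a margin covers the move from one level to the other and says nothing of the error left at the second.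

On this step: -29.8 kcal/mol less 0.9 kcal/mol gives -30.7 kcal/mol; the calculation at B3LYP-D3(BJ)/def2-SVP has -30.8 kcal/mol, a gap of 0.1 kcal/mol, inside the margin.

How often such an estimate holds was counted on some computed cases of the class; for further cases it may hold less often.

With the geometries unchanged, a better level, ωB97M-V/def2-TZVP, gives this step a reaction energy of -39.2 kcal/mol.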